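What sits on the reacting atoms? In `C[N+:4](C)(C)[N-:1][C:3](=[O:2])[c:9]1cccc(F)c1`, C3 carries the carbonyl oxygen O2, the nitrogen N1 and the aryl ring through C9. N1 has a formal negative charge and is joined to N4, which has a formal positive charge and bears three methyl groups. The step as drawn is `C[N+:4](C)(C)[N-:1][C:3](=[O:2])[c:9]1cccc(F)c1>>C[N:4](C)C.Fc1ccc[c:9]([N:1]=[C:3]=[O:2])c1`. C9-N1 forms, C9-C3 breaks and N1-N4 breaks, and trimethylamine leaves an isocyanate behind.

Does the second member differ at any of those atoms? In `Cc1cc[c:9]([C:3](=[O:2])[N-:1][N+:4](C)(C)C)cc1` the chain from C3 to N4 is the same, and the change lies in the aryl group on C3. Neither varied group sits on a reacting atom. Each stands on the ring that holds C9, the fluorine meta to C9 and the methyl group para to it.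

The forecaster reasoned that the ring would carry partial positive character as C9 bridged C3 and N1. The forecaster expected the para methyl group to stabilize that ring and the meta fluorine to destabilize it through inductive pull. The forecaster expected the 4-methylphenyl member to have the lower barrier, and it guessed a definite size for the gap.

Barriers are counted from the minimum at the reactant end of the path; unless something else is named they are given in electronic energy, in the gas phase, at ωB97M-V/def2-TZVP//B3LYP-D3(BJ)/def2-SVP. The blind forecast that the 4-methylphenyl member would have the lower barrier holds: the barrier in electronic energy above the minimum at the reactant end of the path at ωB97M-V/def2-TZVP//B3LYP-D3(BJ)/def2-SVP in the gas phase for the 3-fluorophenyl member, 39.6 kcal/mol, is higher than that for the 4-methylphenyl member, 37.9 kcal/mol. How wide is the gap? The barrier in electronic energy above the minimum at the reactant end of the path at ωB97M-V/def2-TZVP//B3LYP-D3(BJ)/def2-SVP in the gas phase of the 3-fluorophenyl member lies 1.7 kcal/mol above that of the 4-methylphenyl member. The blind forecast of 1.5 kcal/mol for the gap by which the 4-methylphenyl member would lie below the other, both barriers taken in electronic energy above the minimum at the reactant end of the path at ωB97M-V/def2-TZVP//B3LYP-D3(BJ)/def2-SVP in the gas phase, came out 0.2 kcal/mol too small, which counts as a hit.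

What are the bonds doing at the transition state? Bond orders are Wiberg bond orders in the IAO basis, at B3LYP-D3(BJ)/def2-SVP. The varied group stands on the ring of C9. The bonds to ask about are those at C9, each set against N1-N4. Take C9-N1: at the transition state of the 3-fluorophenyl member, C9-N1 is less advanced than N1-N4, and at the transition state of the 4-methylphenyl member, C9-N1 is less advanced than N1-N4. What of C9-C3? At the transition state of the 3-fluorophenyl member, C9-C3 is less advanced than N1-N4, and at the transition state of the 4-methylphenyl member, N1-N4 is further along than C9-C3.

How far has each bond come, and how evenly? The two members are about the same in the mean share of their change in bond order that the three forming and breaking bonds have made, the share of its change in bond order that C9-N1 has made, the share of its change in bond order that C9-C3 has made, the share of its change in bond order that N1-N4 has made and the synchronicity, all at the transition state. Where on the path does the saddle point stand? The transition state is central in both members. And where does the step end? The reaction energy in electronic energy between the minima at the two ends of the path at ωB97M-V/def2-TZVP//B3LYP-D3(BJ)/def2-SVP in the gas phase for the 4-methylphenyl member, -22.7 kcal/mol, and that for the 3-fluorophenyl member, -21.9 kcal/mol, are about the same.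

What remains is the method used for the geometries. There the 3-fluorophenyl member shows a barrier of 35.9 kcal/mol in electronic energy above the minimum at the reactant end of the path at B3LYP-D3(BJ)/def2-SVP in the gas phase for the 3-fluorophenyl member, and the 4-methylphenyl member shows a barrier of 34.2 kcal/mol in electronic energy above the minimum at the reactant end of the path at B3LYP-D3(BJ)/def2-SVP in the gas phase for the 4-methylphenyl member.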